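In `O=[c:1]1[o:2][n:8][c:9]([CH:4]2CCC2)[o:5]1`, a cyclobutane ring sits on C9 through its ring carbon C4, and a carbonyl oxygen sits on C1, the other carbon of the five-membered ring. The reaction as drawn is `O=[c:1]1[o:2][n:8][c:9]([CH:4]2CCC2)[o:5]1>>O=[C:1]=[O:2].C1C[CH:4]([N:8]=[C:9]=[O:5])C1`. The step drawn here, read from left to right, is a loss of carbon dioxide from a dioxazolone to an isocyanate (the Lossen type).

The five-membered ring of the reactant runs from C1 through O2, N8, C9 and O5 and back to C1, and it holds two oxygens, one nitrogen and two carbons. The molecule is neutral and carries no formal charge on any atom. C1 lies between O2 and O5. C9 lies between N8 and O5. N8 lies between O2 and C9 and bears no substituent outside the ring. C4 bears one hydrogen and two methylene carbons of the cyclobutane ring, besides its link to C9.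

Three bonds break and one forms. The N8-O2 bond breaks, and the C1-O5 bond breaks. These are two separate cuts in one ring, so the five ring atoms part into two groups: C1 with O2, and N8 with C9 and O5. The O2-C1 bond rises to a double bond, and C1, with its carbonyl oxygen and O2, is now the carbon of carbon dioxide. The C4-C9 bond breaks, and the C4-N8 bond forms, which places the cyclobutane ring on the nitrogen. The C9-O5 bond rises to a double bond, and C9 now bears N8 and O5 alone, as the central carbon of the isocyanate. The four carbons of the cyclobutane ring remain a four-membered ring in the product, and C4 keeps its hydrogen.

B3LYP-D3(BJ)/def2-SVP for energies, geometries and harmonic frequencies alike, an ideal gas at 298.15 K and 1 atm; in this class one molecule passes through the saddle point, and barriers count from the reactant at its lowest located minimum. From electronic to Gibbs free energy a barrier adds three changes: zero-point energy, thermal enthalpy, and entropy times minus the temperature. 37.2 kcal/mol in electronic energy, 33.2 kcal/mol in free energy: a correction of -4.0 kcal/mol. By itself the entropy term is -1.5 kcal/mol: on one molecule's way to the saddle point, translation and nearly all rotation stay as they were. 233 reactions counted for the class: a median correction of -4.2 kcal/mol, four in five between -4.8 kcal/mol and -3.7 kcal/mol; here it lies inside that range. A margin of 0.6 kcal/mol around the electronic barrier less 4.2 kcal/mol took in at least four in five of these reactions: keep it for a further reaction. 37.2 kcal/mol less 4.2 kcal/mol leaves 33.0 kcal/mol; computed: 33.2 kcal/mol; the gap, 0.2 kcal/mol, lies inside the margin.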